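Which bonds change in `C/[C-:4]=C(\O)[N+:7](C)(C)[CH3:9]>>C[C:4](=C(O)[N:7](C)C)[CH3:9]`, and how high is the barrier of this step when it is computed two ways?

C9-C4 has to be made and C9-N7 has to be broken. A carbon-carbon bond forms and a carbon-nitrogen bond breaks: this pattern the step shares with the other members of its class, steps that start from one molecule, all from a public data set, all recomputed alike. For the class it counts which bonds change and which of them share an atom, nothing else in the molecule; no member has more than 10 non-hydrogen atoms.

Let us read the reactant patiently, one atom at a time. It is a single open-chain molecule, and at its centre stands a carbon-carbon double bond between C4 and an unlabelled carbon. C4 carries the formal negative charge. Beyond the double bond it bears one methyl group and no hydrogen. The unlabelled carbon bears a hydroxyl group and N7, and it stands between C4 and N7, which have no bond to each other. N7 carries the formal positive charge and has four bonds to carbon: one to the unlabelled carbon and three to methyl groups. C9 is the carbon of one of those three methyl groups, and as drawn the three are alike. The two formal charges sit two bonds apart, and the molecule as a whole is neutral. The group that moves is C9 with its three hydrogens, which passes from N7 to C4 within the one molecule. In the product, C9 is bonded to C4, which now bears two methyl groups, N7 is a neutral nitrogen with two methyl groups, and both formal charges are gone.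

The geometries come from B3LYP-D3(BJ)/def2-SVP; the barriers, electronic energies in the gas phase, count from the minimum at the reactant end of the path. The barrier of this step: 42.0 kcal/mol at M06-2X/def2-TZVP; 40.4 kcal/mol at ωB97M-V/def2-TZVP; the move, -1.6 kcal/mol. For that change the class's median is -0.4 kcal/mol over 155 steps computed alike; eight of ten lie between -1.3 kcal/mol and +1.2 kcal/mol; this step lies under the lower end of that span. The class's median move is small, -0.4 kcal/mol, so it is the allowance that counts; for a next step computed alike expect the barrier at ωB97M-V/def2-TZVP within 1.6 kcal/mol of its barrier at M06-2X/def2-TZVP plus the class's median: in the class itself that held for eight of ten or more of the steps. This step's own barriers, 42.0 kcal/mol at M06-2X/def2-TZVP and 40.4 kcal/mol at ωB97M-V/def2-TZVP, differ by 1.6 kcal/mol; the sum with the median, 41.6 kcal/mol, is 1.2 kcal/mol off, within the allowance; the allowance is the longer of the span's two sides from the median, so a step beyond the end nearer the median can still lie within the allowance. The 155 steps counted include this step.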